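`O=[c:4]1[o:9][c:5](-c2ccccc2Cl)[n:7][s:2]1>>O=[C:4]=[O:9].Clc1ccccc1[C:5]#[N+:7][S-:2]`

`COc1ccc(-[c:5]2[n:7][s:2][c:4](=O)[o:9]2)cc1>>COc1ccc([C:5]#[N+:7][S-:2])cc1.O=[C:4]=[O:9]`

As drawn, from left to right, either reaction is a loss of carbon dioxide from a 1,3,4-oxathiazol-2-one to a nitrile sulfide.

The two structures differ at one place, the group on C5: the 2-chlorophenyl member carries a phenyl ring with chlorine at an ortho position, and the 4-methoxyphenyl member carries a phenyl ring with a methoxy group at the para position. Each reactant is a neutral five-membered ring of one sulfur atom, one nitrogen atom, one oxygen atom and two carbon atoms. Going round this ring from the carbonyl carbon C4, the next atom is O9, then C5, then N7, then S2, and S2 is bonded to C4. In both members, C5-O9 breaks and S2-C4 breaks. No bond forms between atoms that are apart in the reactant. C4-O9 rises to a double bond. C5-N7, a double bond in the ring, is a triple bond in the product. The changed group is attached directly to C5, an atom of the breaking bond C5-O9, and its chlorine or methoxy group stands further off, on the phenyl ring. One product of each member is carbon dioxide, built from C4, O9 and the carbonyl oxygen. The other is the nitrile sulfide, an open chain of C5, N7 and S2 that keeps the phenyl ring on C5, with a formal positive charge on N7 and a formal negative charge on S2.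

No lower barrier is named where the two lie within 1.0 kcal/mol; all barriers here are electronic energies from one level, B3LYP-D3(BJ)/def2-SVP; one set of geometries, from the gas phase, serves both media; either member's barrier starts from the reactant at its lowest located minimum. For the 2-chlorophenyl member the barrier in the gas phase is 31.0 kcal/mol, for the 4-methoxyphenyl member it is 33.4 kcal/mol, a gap of 2.4 kcal/mol with the 2-chlorophenyl member as the lower. The barriers in a conductor-like polarizable continuum model of toluene are 30.8 kcal/mol for the 2-chlorophenyl member and 32.4 kcal/mol for the 4-methoxyphenyl member; the gap is 1.6 kcal/mol, and the lower barrier is the 2-chlorophenyl member's. The barriers move by -0.2 kcal/mol for the 2-chlorophenyl member and by -1.0 kcal/mol for the 4-methoxyphenyl member between the gas phase and the conductor-like model of toluene: the gap (the 4-methoxyphenyl member's barrier less the 2-chlorophenyl member's) goes from +2.4 kcal/mol to +1.6 kcal/mol and so moves by 0.8 kcal/mol. For the 189 pairs counted in this class, which 157 reactions make up, by size, the median move is 0.5 kcal/mol for a barrier and 0.3 kcal/mol for a gap, and eight gaps of ten move by 0.6 kcal/mol or less; where the gap is called in the gas phase, in 73 pairs, the order holds in the conductor-like model of toluene in 63, turns in none and is too close to call in 10; this pair is among those counted. For a further pair of this class, take the gap in the gas phase as the estimate of the gap in the conductor-like model of toluene, usually to within 0.6 kcal/mol; against a gap's 0.3 kcal/mol, a barrier's own median move is 0.5 kcal/mol: more, but not twice as much; these numbers are on the change of medium alone, not on how true the continuum model is. For this pair the gap's move is 0.8 kcal/mol: beyond the 0.6 kcal/mol that covers eight cases of ten; the order of the two holds, with the 2-chlorophenyl member the lower in the gas phase as in the conductor-like model of toluene.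

How often such an estimate holds was counted on some computed cases of the class; for further cases it may hold less often.

With the geometries unchanged, a better level, ωB97M-V/def2-TZVP, gives gas-phase barriers of 38.3 kcal/mol for the 2-chlorophenyl member and 40.5 kcal/mol for the 4-methoxyphenyl member.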